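Question: in the step `[CH:4]#[N+:1][NH-:7].C1CC([CH:3]=[CH2:2])C1>>C1CC([C@@H:3]2[NH:7][N:1]=[CH:4][CH2:2]2)C1`, what changes at the labelled atoms, and where does this step stand in its class? The step drawn here, read from left to right, is a 1,3-dipolar cycloaddition of a nitrile imine to an alkene.

C4 of the nitrile imine carries one hydrogen beside its triple bond to N1. N7, at the other end of the nitrile imine, carries one hydrogen and a formal negative charge, and the central N1 carries a formal positive charge. In the alkene, vinylcyclobutane, C3 carries the cyclobutyl group and one hydrogen, while C2 is a methylene end. The product is one neutral molecule with a five-membered ring made up of C3, N7, N1, C4 and C2. Two bonds are new: C4-C2 forms and N7-C3 forms. None of the drawn bonds is lost outright. C2-C3 drops to a single bond. C4-N1 is drawn triple on the left side and double on the right side. C3 is a stereocentre in the product, drawn with one configuration.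

A reaction energy is the difference between the separate, relaxed molecules of the two sides; only the level of the energy changes: the geometries are those of B3LYP-D3(BJ)/def2-SVP; the energies are electronic, in the gas phase. At B3LYP-D3(BJ)/def2-SVP this step's reaction energy is -64.3 kcal/mol; at ωB97M-V/def2-TZVP it is -69.1 kcal/mol: the reaction energy shifts by -4.8 kcal/mol. In this class, with 323 steps counted, the median shift is -5.1 kcal/mol and eight of ten fall between -6.4 kcal/mol and -2.9 kcal/mol; among those counted, this step lies inside that span. On a further step of the class, take 5.1 kcal/mol off its reaction energy at B3LYP-D3(BJ)/def2-SVP to estimate the one at ωB97M-V/def2-TZVP, allowing 2.2 kcal/mol (how far the span above reaches from its median); that margin is on the change of level alone. On this step: -64.3 kcal/mol less 5.1 kcal/mol gives -69.4 kcal/mol; the value computed at ωB97M-V/def2-TZVP is -69.1 kcal/mol; 0.3 kcal/mol apart, inside the margin.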